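`CCC(=O)c1cccc([C:4]#[N+:6][S-:8])c1.Br[C:9]#[CH:5]>>CCC(=O)c1cccc(-[c:4]2[n:6][s:8][cH:5][c:9]2Br)c1`

`CCC(=O)c1cccc([C:4]#[N+:6][S-:8])c1.Cl[C:9]#[CH:5]>>CCC(=O)c1cccc(-[c:4]2[n:6][s:8][cH:5][c:9]2Cl)c1`

The two reactions drawn here belong to one class: read from left to right, each is a 1,3-dipolar cycloaddition of a nitrile sulfide to an alkyne.

One atom separates the two reactions: the bromo member carries a bromine on C9 of the alkyne, and the chloro member carries a chlorine on that same carbon. Everything else in the two drawings is identical. The nitrile sulfide is the same molecule in both members: a benzene ring bearing, meta to each other, a propanoyl ketone and the unit in which C4 is triply bonded to N6, with N6 formally positive and the terminal S8 formally negative. The alkyne has two carbons, C9 with the halogen and C5 with a hydrogen. In each reaction two bonds form, C4-C9 and S8-C5. No bond breaks entirely: C4-N6 and C9-C5, both triple in the reactants as drawn, are double bonds in the product as drawn. The changed group sits directly on a reacting atom, C9, one end of the new bond C4-C9. The ketone stands further off, on the benzene ring attached to C4, and none of its bonds changes. Each product contains a five-membered isothiazole ring. That ring runs through C4, N6, S8, C5 and C9, with the aryl group on C4, the halogen on the neighbouring C9, and the hydrogen on C5.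

The numbers compared are electronic energies in the gas phase; both levels use one set of geometries, optimised at B3LYP-D3(BJ)/def2-SVP; gaps of 1.0 kcal/mol or less are left uncalled; the zero of both barriers is the separated molecules.

At B3LYP-D3(BJ)/def2-SVP, the bromo member has a barrier of 9.1 kcal/mol and the chloro member one of 7.6 kcal/mol: the two lie 1.5 kcal/mol apart, and the chloro member has the lower barrier.

At ωB97M-V/def2-TZVP the barrier is 12.5 kcal/mol for the bromo member and 11.8 kcal/mol for the chloro member: the two lie 0.7 kcal/mol apart, too close to call.

The bromo member's barrier moves by +3.4 kcal/mol from B3LYP-D3(BJ)/def2-SVP to ωB97M-V/def2-TZVP, the chloro member's by +4.2 kcal/mol; the gap between the two, counted as the chloro member's barrier less the bromo member's, changes from -1.5 kcal/mol to -0.7 kcal/mol, by 0.8 kcal/mol.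

Over 383 counted pairs, made of 291 reactions of this class, a barrier's move has a median size of 3.8 kcal/mol, a gap's move one of 0.3 kcal/mol, and eight of ten gaps move by no more than 0.7 kcal/mol; taken over the 134 pairs whose gap is called at B3LYP-D3(BJ)/def2-SVP: the same order at ωB97M-V/def2-TZVP in 111, the other order in none, too close to call in 23; this pair is among those counted.

As for a further pair of this class, the gap at ωB97M-V/def2-TZVP is estimated as the gap at B3LYP-D3(BJ)/def2-SVP, plus or minus 0.7 kcal/mol in eight cases of ten; against a gap's 0.3 kcal/mol, a barrier's own median move is 3.8 kcal/mol: twice as much or more; how true either level is lies outside these numbers.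

The gap of this pair moves by 0.8 kcal/mol, which lies beyond the 0.7 kcal/mol that covers eight cases of ten; and the order that is called at B3LYP-D3(BJ)/def2-SVP cannot be called at ωB97M-V/def2-TZVP.

How often such an estimate holds was counted on some computed cases of the class; for further cases it may hold less often.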